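Notes to self, starting from the drawing and the groups around the reacting atoms: `Clc1cccc([S@@:3](=[O:4])[S:5][CH:6]2CCCC2)c1>>Clc1cccc([S:3][OH:4])c1.C1CC[C:6](=[S:5])C1`.

As drawn, from left to right, this step is a syn elimination of a thiosulfinate over five centres, giving a thiocarbonyl compound and a sulfenic acid.

Left side first, one molecule, the thiosulfinate. S3 bears a benzene ring with a chlorine meta to it, and S3 is drawn as a stereocentre. O4 is doubly bonded to S3 and carries no hydrogen. S5 is the sulfur that links S3 to the cyclopentane ring, attached at C6. H6 is the one hydrogen on C6, and the other reacting atoms carry none. Worth keeping apart: S3 is the sulfur with oxygen on it, S5 the sulfur without.

Right side, two molecules, and every atom in them comes from the one molecule on the left. No formal charge is drawn anywhere. One product is the sulfenic acid, a chain running from the meta-chlorophenyl group through S3 and O4 to H6, with no stereo mark left on S3. The other is cyclopentanethione, with S5 as the thiocarbonyl sulfur on C6 and no hydrogen left on that carbon.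

Bond bookkeeping: H6-O4 is the one new bond. H6-C6 breaks, and S5-S3 breaks, which is the cut that separates the two products. S3-O4 drops to a single bond. C6-S5 rises to a double bond. At the transition state, S3, O4, H6, C6 and S5 form a ring of five atoms.

Geometries, harmonic frequencies and energies are all computed at B3LYP-D3(BJ)/def2-SVP in the gas phase; the class is one in which one molecule becomes two; both reaction energies are taken between the separate, relaxed molecules of the two sides, the reactant side's energy being taken off the product side's; free energies are for ideal gases at 298.15 K, each species at 1 atm; the entropy term of a correction is minus that temperature times the change of entropy, so a loss of entropy gives it a plus sign.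

This step's reaction energy: 9.3 kcal/mol in electronic energy, -4.9 kcal/mol in free energy; the correction is -14.2 kcal/mol.

One molecule ends as two, so vibration has turned into free motion: the entropy term alone comes to -11.9 kcal/mol; the remaining -2.3 kcal/mol of the correction comes from zero-point energy and thermal enthalpy.

For the 8,900 computed steps of whatever class in which one molecule becomes two, the largest with 27 non-hydrogen atoms, the corrections centre on a median of -15.2 kcal/mol, with four in five between -17.1 kcal/mol and -13.4 kcal/mol; for a similar step of a class not counted here the rule by the count of molecules says: take 15.2 kcal/mol off its electronic reaction energy; margin 1.9 kcal/mol. That margin comes from the steps counted, most of which lose a small molecule, and does not hold for every class: many steps that split a molecule take off about 18 kcal/mol.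

Taken by itself, this class has 96 counted steps with a median correction of -14.2 kcal/mol, and -15.5 kcal/mol to -13.5 kcal/mol holds four in five; this step lies inside that range.

For a further step of the class: take 14.2 kcal/mol off its electronic reaction energy to obtain the one in free energy; margin 1.3 kcal/mol, that range's farthest reach from its median, which covers at least four in five of the counted steps; the two margins come from how far the corrections scatter; the error of the level itself is in neither.

On this step the rule by the count of molecules gives -5.9 kcal/mol against -4.9 kcal/mol computed: 1.0 kcal/mol apart, inside the count's margin of 1.9 kcal/mol.

With the class's median, 9.3 kcal/mol less 14.2 kcal/mol, the estimate for this step, -4.9 kcal/mol, meets the computed value to the tenth; the nearer estimate is the class's.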